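Which bonds have to be made and broken in `C[N+:8](=[CH2:5])[N-:9]C(=O)c1ccccc1.C[C:2]#[CH:7]>>C[N:8]1[CH2:5][C:2](C)=[CH:7][N:9]1C(=O)c1ccccc1`, and where does this step stand in its class? C5-C2 and N9-C7 are the two bonds to be made; on the breaking side, no pair of bonded atoms comes apart, while C5-N8 drops to a single bond and C2-C7 goes from a triple bond to a double bond. The step drawn here, read from left to right, is a 1,3-dipolar cycloaddition of an azomethine imine to an alkyne. The first molecule on the left, `[CH2:5]=[N+:8](C)[N-:9]C(=O)c1ccccc1`, is an open chain of C5, N8 and N9. C5 is a methylene end, doubly bonded to N8. N8 carries a methyl group and the formal positive charge. N9, singly bonded to N8, carries the formal negative charge and a benzoyl group, attached through the carbonyl carbon. The second molecule, `[CH:7]#[C:2]C`, is propyne: C2 bears a methyl group, and C7 is the terminal carbon with one hydrogen. The new bonds join the two molecules at both ends of the chain: the methylene end C5 bonds to the methyl-bearing C2, and N9 bonds to the hydrogen-bearing C7. The right-hand side is one molecule, `C[C:2]1=[CH:7][N:9](C(=O)c2ccccc2)[N:8](C)[CH2:5]1`, with a ring of five atoms in the order N8, C5, C2, C7, N9, and N9 bonded back to N8. N8 and N9 are both formally neutral in this product.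

The comparison is of electronic energies in the gas phase; one set of geometries, optimised at B3LYP-D3(BJ)/def2-SVP, serves both levels; reaction energies are differences between the separate, relaxed molecules of the two sides. From M06-2X/def2-TZVP to ωB97M-V/def2-TZVP this step's reaction energy goes from -55.6 kcal/mol to -58.7 kcal/mol; that is a shift of -3.1 kcal/mol. Among the 137 steps counted for this class, the shift has its median at -3.2 kcal/mol; -4.0 kcal/mol to -2.5 kcal/mol holds eight of ten; this step, one of those counted, lies inside that span. With a further step of this class in hand, its reaction energy at M06-2X/def2-TZVP less 3.2 kcal/mol stands for the one at ωB97M-V/def2-TZVP, allowing 0.8 kcal/mol, as far as that span reaches from the median; that margin is on the change of level alone. This step by the rule: -55.6 kcal/mol less 3.2 kcal/mol comes to -58.8 kcal/mol; at ωB97M-V/def2-TZVP the calculation gives -58.7 kcal/mol; 0.1 kcal/mol apart, inside the margin.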